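`CO/[CH:9]=[CH:1]/[CH:5]=[CH:7]/C.FC[CH:6]=[O:8]>>CO[C@@H:9]1[CH:1]=[CH:5][C@H:7](C)[C@H:6](CF)[O:8]1`

`C/[CH:7]=[CH:5]/[CH:1]=[CH:9]/C=O.FC[CH:6]=[O:8]>>C[C@@H:7]1[CH:5]=[CH:1][C@H:9](C=O)[O:8][C@@H:6]1CF`

Taken from left to right as drawn, each of the two reactions is a hetero-Diels-Alder reaction of a diene with a heterodienophile.

The methoxy member and the formyl member differ in the group on C9: a methoxy group in the one, a formyl group in the other. On the left-hand side of each reaction stand two molecules. One is an open chain with the double bonds C1-C9 and C7-C5, joined through C5-C1, with a methyl group on C7 and the varied group on C9 at the opposite end of that run of four carbons. The other, the same in both members, is an aldehyde whose carbon C6 is double-bonded to O8 and carries a fluoromethyl group. On the right-hand side stands one molecule, a six-membered ring of C9, C1, C5, C7, C6 and O8. The right-hand side has two bonds that the left-hand side lacks: C7-C6 forms, and C9-O8 forms, which closes the ring. Three double bonds are gone: C1-C9, C7-C5 and C6-O8 each drop to a single bond. C5-C1 rises to a double bond. The changed group sits directly on C9, an atom whose bonds change: at the end of the chain on the left, and on the ring carbon bonded to O8 on the right.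

Either member's reaction energy is a difference between the separate, relaxed molecules of the two sides: right-hand side less left-hand side; reaction energies are ranked with their signs, the more negative being the lower, and not ranked at 1.0 kcal/mol or less apart; the four reaction energies are electronic energies, computed for the gas phase; the four numbers rest on the structures optimised at B3LYP-D3(BJ)/def2-SVP. The methoxy member has a reaction energy of -21.2 kcal/mol at B3LYP/def2-SVP, the formyl member one of -13.0 kcal/mol; the difference comes to 8.2 kcal/mol, and the lower value belongs to the methoxy member. At B3LYP-D3(BJ)/def2-SVP, -29.5 kcal/mol is computed as the reaction energy of the methoxy member, -20.9 kcal/mol as that of the formyl member, so that the methoxy member lies 8.6 kcal/mol lower. On paper, the formyl member's reaction forwards and the methoxy member's backwards add up to an exchange, whose energy is the formyl member's reaction energy less the methoxy member's. From B3LYP/def2-SVP to B3LYP-D3(BJ)/def2-SVP, -8.3 kcal/mol is the shift of the methoxy member's reaction energy and -7.9 kcal/mol that of the formyl member's; the difference was +8.2 kcal/mol and becomes +8.6 kcal/mol: a change of 0.4 kcal/mol. For 1,499 counted pairs from 1,358 reactions of the class, signs aside, the median is 6.8 kcal/mol for a reaction energy's shift and 0.4 kcal/mol for a difference's change, and 1.3 kcal/mol bounds the change in eight pairs out of ten; for the 1,148 pairs that can be ranked at B3LYP/def2-SVP, the ranking at B3LYP-D3(BJ)/def2-SVP is the same in 1,013, reversed in 6 and too close to call in 129; this pair is one of the pairs counted for the class. Given a further pair from this class, take the difference as it stands at B3LYP/def2-SVP and use that value at B3LYP-D3(BJ)/def2-SVP: eight pairs out of ten stay within 1.3 kcal/mol; the lower member stays the lower in 1,013 of 1,148 pairs that can be ranked; a difference changes by 0.4 kcal/mol in the median, a reaction energy on its own shifts by 6.8 kcal/mol: at least twice as much; the 1.3 kcal/mol reflects how the differences scatter, not how accurate either level is. This pair: a change of 0.4 kcal/mol in the difference, within the 1.3 kcal/mol that covers eight pairs in ten; and the methoxy member keeps the lower reaction energy from B3LYP/def2-SVP to B3LYP-D3(BJ)/def2-SVP.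

How often such an estimate holds was counted on some computed cases of the class; for further cases it may hold less often.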